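What has to change in `C[C@H:9]([CH3:4])[N+:1](C)(C)[O-:7]` for it to come apart as `C[C@H:9]([CH3:4])[N+:1](C)(C)[O-:7]>>C[CH:9]=[CH2:4].C[N:1](C)[OH:7]` says? Two bonds are lost and one is made. H4-C4 breaks. C9-N1 breaks. H4-O7 forms. C4-C9, drawn single in the reactant, rises to a double bond in the propene product `[CH2:4]=[CH:9]C`. The other product is `C[N:1](C)[OH:7]`, in which O7 carries the former H4.

How are these atoms arranged at the saddle point? N1 bears O7 and C9, C9 bears C4, and C4 bears H4, so the reacting atoms are O7, N1, C9, C4 and H4. At the saddle point they form a ring of five atoms.

The structures say which bonds change; they are silent on the cost. How high is the climb, and against what is it counted? A convention is needed for that: the level is B3LYP-D3(BJ)/def2-SVP in the gas phase and the energies are given in electronic energy, unless something else is named; a barrier is counted from the reactant at its lowest located minimum. On these terms the calculation gives a barrier of 18.1 kcal/mol in electronic energy above the reactant at its lowest located minimum at B3LYP-D3(BJ)/def2-SVP in the gas phase. And what is left once the two products have parted? For that the calculation gives a reaction energy of 6.8 kcal/mol in electronic energy between the separate, relaxed molecules of the two sides at B3LYP-D3(BJ)/def2-SVP in the gas phase.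

A sceptic now asks how firmly these two numbers stand. What happens if the same functional is taken without its dispersion term? Here going from B3LYP-D3(BJ)/def2-SVP to B3LYP/def2-SVP//B3LYP-D3(BJ)/def2-SVP, in electronic energy in the gas phase, moves the barrier, counted from the reactant at its lowest located minimum, by 0.7 kcal/mol, which counts as about the same. For the two sides the calculation then gives a reaction energy of -0.5 kcal/mol in electronic energy between the separate, relaxed molecules of the two sides at B3LYP/def2-SVP//B3LYP-D3(BJ)/def2-SVP in the gas phase.

Next, another functional with the same basis set. As the calculation has it, going from B3LYP-D3(BJ)/def2-SVP to PBE0-D3(BJ)/def2-SVP//B3LYP-D3(BJ)/def2-SVP, in electronic energy in the gas phase, raises the barrier, counted from the reactant at its lowest located minimum, by 1.5 kcal/mol. The products come out with a reaction energy of 10.6 kcal/mol in electronic energy between the separate, relaxed molecules of the two sides at PBE0-D3(BJ)/def2-SVP//B3LYP-D3(BJ)/def2-SVP in the gas phase.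

What does the other basis set do with the original functional? In this case going from B3LYP-D3(BJ)/def2-SVP to B3LYP-D3(BJ)/def2-TZVP//B3LYP-D3(BJ)/def2-SVP, in electronic energy in the gas phase, raises the barrier, counted from the reactant at its lowest located minimum, by 3.3 kcal/mol. The calculation gives a reaction energy of 4.8 kcal/mol in electronic energy between the separate, relaxed molecules of the two sides at B3LYP-D3(BJ)/def2-TZVP//B3LYP-D3(BJ)/def2-SVP in the gas phase.

There remains the third functional, taken with that same basis set. By the calculation, going from B3LYP-D3(BJ)/def2-SVP to M06-2X/def2-TZVP//B3LYP-D3(BJ)/def2-SVP, in electronic energy in the gas phase, raises the barrier, counted from the reactant at its lowest located minimum, by 10.3 kcal/mol. For the reaction energy it gives a reaction energy of 8.3 kcal/mol in electronic energy between the separate, relaxed molecules of the two sides at M06-2X/def2-TZVP//B3LYP-D3(BJ)/def2-SVP in the gas phase.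

How do all the barriers of this one saddle point look side by side? According to the calculation, with the saddle point and the minima on both sides kept as optimised at B3LYP-D3(BJ)/def2-SVP, the barrier in electronic energy above the reactant at its lowest located minimum in the gas phase comes to 17.3 kcal/mol at B3LYP/def2-SVP, 21.4 kcal/mol at B3LYP-D3(BJ)/def2-TZVP, 28.4 kcal/mol at M06-2X/def2-TZVP, 19.5 kcal/mol at PBE0-D3(BJ)/def2-SVP and 18.1 kcal/mol at B3LYP-D3(BJ)/def2-SVP.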